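`CC(C)C[C:4]1=[CH:3][C@@H:6](C)[S:8](=O)(=O)[CH2:1]1`

Two oxygens on S8, a methyl group and a hydrogen on C6, an isobutyl group on C4: these are the groups that sit on or next to the reacting atoms in `CC(C)C[C:4]1=[CH:3][C@@H:6](C)[S:8](=O)(=O)[CH2:1]1>>CC(C)C[C:4](/[CH:3]=[CH:6]\C)=[CH2:1].O=[S:8]=O`. The step drawn here, read from left to right, is a cheletropic loss of sulfur dioxide from a 3-sulfolene to a diene.

What does the starting ring look like? The reactant `CC(C)C[C:4]1=[CH:3][C@@H:6](C)[S:8](=O)(=O)[CH2:1]1` has a ring of five members, four carbons and one sulfur. Going round it from sulfur, S8 is bonded to C1, a methylene carbon with two hydrogens. C1 is bonded to C4, and C4 is joined by the double bond of the ring to C3, which bears one hydrogen. C3 is bonded to C6, and C6 is bonded to S8. As drawn, C6 is a stereocentre.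

Where do the two carbons on sulfur stand relative to the double bond? C1 stands next to C4 and C6 stands next to C3, so the two atoms of the double bond lie between them. The two carbons differ in what they carry: C1 has two hydrogens, and C6 has a hydrogen and the methyl group.

Which bonds change? C6-S8 breaks and C1-S8 breaks, and S8 departs with its two oxygens as `O=S=O`. C3-C4 drops to a single bond. C6-C3 rises to a double bond, and C4-C1 rises to a double bond, all in the same step.

What is new in the diene `[CH2:1]=[C:4](/[CH:3]=[CH:6]\C)CC(C)C`? The ring is gone. C1 is now a terminal methylene carbon, and C4 bears the isobutyl group beside its new double bond. The methyl group on C6 and the atom C4 are drawn cis across C6-C3, and C6 is no longer a stereocentre.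

On geometries from B3LYP-D3(BJ)/def2-SVP throughout: electronic energies in the gas phase, with barriers from the reactant at its lowest located minimum. At B3LYP-D3(BJ)/def2-SVP this step's barrier is 23.9 kcal/mol, at ωB97M-V/def2-TZVP 39.3 kcal/mol: a move by +15.4 kcal/mol. The class's own record, 477 steps computed alike: a median move of +14.2 kcal/mol, eight of ten from +13.2 kcal/mol to +15.4 kcal/mol: this step lies at the upper edge of that span. For a next step of this class computed alike: add the class's median to the barrier at B3LYP-D3(BJ)/def2-SVP and allow for 1.2 kcal/mol: so near the sum came to the barrier at ωB97M-V/def2-TZVP in eight of ten or more of these steps. For this step the sum is 38.1 kcal/mol and the barrier at ωB97M-V/def2-TZVP 39.3 kcal/mol: 1.2 kcal/mol apart, within the allowance.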